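The question: trace `[CH:9]#[N+:1][NH-:4].CCOC[C:6]#[CH:3]>>CCOC[c:6]1[cH:9][n:1][nH:4][cH:3]1` along its path, from the reactant end to the product end, and name the bonds that change on the way.

At the reactant end stand the two partners of the left-hand side. In the partner drawn on the left, C9 carries one hydrogen and is triply bonded to N1. N1 bears the formal positive charge and is singly bonded to N4, which bears the formal negative charge and one hydrogen. The chain of C9, N1 and N4 thus has C9 and N4 as its terminal atoms. In the other partner, C3 and C6 are joined by a triple bond. C3 is the terminal carbon and carries one hydrogen, and C6 bears a methylene group that leads through an oxygen to an ethyl group.

On the right-hand side two new bonds are drawn, C9-C6 and N4-C3. The drawn product holds a five-membered ring, running C6, C9, N1, N4, C3 and back to C6. C9-N1 and C6-C3, triple bonds on the left, stand as ring bonds on the right. The formal charges on N1 and N4 are gone, and every hydrogen stays on its atom as drawn. The ether chain on C6 is drawn alike on both sides.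

As drawn, from left to right, this step is a 1,3-dipolar cycloaddition of a nitrile imine to an alkyne.

In what follows, unless something else is named, barriers are counted from the complex of the two partners and given in electronic energy, in the gas phase, at B3LYP-D3(BJ)/def2-SVP. Throughout, charges are IAO charges and bond orders are Wiberg bond orders in the IAO basis. The atom pairs to watch along the path are C9 with C6 and N4 with C3. Once 2% of the stretch of the path in which the bonds change lies behind, the electronic energy at B3LYP-D3(BJ)/def2-SVP in the gas phase has come to 6.6 kcal/mol above the complex of the two partners; C9-C6 measures 2.61 Å (bond order 0.08), N4-C3 measures 2.60 Å (0.08).

Where does the transition state lie? 22% of the stretch of the path in which the bonds change lies before the transition state. How high is it? The climb comes out as a 9.7 kcal/mol barrier in electronic energy above the complex of the two partners at B3LYP-D3(BJ)/def2-SVP in the gas phase. Beside it stands an 11.2 kcal/mol barrier in electronic energy above the complex of the two partners at ωB97M-V/def2-TZVP//B3LYP-D3(BJ)/def2-SVP in the gas phase. How far have the bonds changed there? Judged by how far the bond changes have come at the transition state, 17% on average (under 40% early, over 60% late), the transition state is early; the per cent of the stretch says where it lies on the way, which is another measure. Along the path the bonds change in one stage.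

C9 with C6 and N4 with C3 are again the pairs to look at. Once 26% of the stretch of the path in which the bonds change lies behind, the electronic energy at B3LYP-D3(BJ)/def2-SVP in the gas phase has come to 9.4 kcal/mol above the complex of the two partners; C9-C6 measures 2.29 Å (bond order 0.27), N4-C3 measures 2.35 Å (0.25). At 26% of that stretch the path is not yet at its end: the energy there lies 115.8 kcal/mol above the minimum at the product end of the path. The calculation gives a reaction energy of -106.4 kcal/mol in electronic energy between the minima at the two ends of the path at B3LYP-D3(BJ)/def2-SVP in the gas phase.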